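Look at the open chain with me, `C/[CH:1]=[C:9](/N)[C:2](N)=[CH2:7]`, and ask what the forecaster thought on first seeing it. The forecaster pictured a four-electron ring closure in which the two chain ends would turn toward each other. What can you read off the drawing yourself? C1 carries the methyl group and C7 is the methylene end. C9 and C2 are the inner carbons, and each bears an amino group. In the product, `C[C@H:1]1[CH2:7][C:2](N)=[C:9]1N`, C1 is joined to C7, so a ring of four atoms closes. C1-C7 forms. C9-C1 drops to a single bond, C2-C7 drops to a single bond, and C9-C2 rises to a double bond.

How did the reasoning go on from there? The forecaster reasoned that the amino groups stand on the inner carbons and so would take no direct part in the new bond. It reasoned that their effect on the barrier should be small. The forecaster held that the closure should cost energy overall, since a small ring would be built and the conjugation of the open chain would be given up. It expected the transition state to lie on the product side of the path for that reason, and it expected the two ends to have drawn close by then. The forecaster concluded that the barrier should be large.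

Now to the calculation. What does the path look like? The calculation finds that the path runs in one stage. Where do the two ends stand at the top? The calculation gives C1-C7 measuring 2.18 Å at the transition state, and beyond it C1-C7 measuring 1.57 Å at the product end of the path. Before you look at how the bonding is shared out, note a convention: charges are IAO charges and bond orders are Wiberg bond orders in the IAO basis, at B3LYP-D3(BJ)/def2-SVP. The saddle point then shows a C1-C7 bond order of 0.58 at the transition state and a C9-C2 bond order of 1.41. The two former double bonds come out as a C9-C1 bond order of 1.27 and a C2-C7 bond order of 1.29. How far along is the new bond by this count? The calculation says that C1-C7 has covered 57% of the way to its product bond order.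

Now you need energies, and they too have a convention: the level is ωB97M-V/def2-TZVP//B3LYP-D3(BJ)/def2-SVP in the gas phase and the energies are given in electronic energy, unless something else is named; a barrier is counted from the minimum at the reactant end of the path. How high is the climb? The calculation gives a barrier of 45.5 kcal/mol in electronic energy above the minimum at the reactant end of the path at ωB97M-V/def2-TZVP//B3LYP-D3(BJ)/def2-SVP in the gas phase. For the step from end to end it gives a reaction energy of 7.1 kcal/mol in electronic energy between the minima at the two ends of the path at ωB97M-V/def2-TZVP//B3LYP-D3(BJ)/def2-SVP in the gas phase.

That leaves the three guesses, one at a time. On the distance between the chain ends, the blind forecast of 2.12 Å for C1-C7 at the transition state came out 0.06 Å too short, which counts as a hit. On the place of the saddle point along the path, the blind forecast that the transition state would be late does not hold: the transition state is central. On the height of the climb, the blind forecast of 40.0 kcal/mol for the barrier in electronic energy above the minimum at the reactant end of the path at ωB97M-V/def2-TZVP//B3LYP-D3(BJ)/def2-SVP in the gas phase came out 5.5 kcal/mol too low.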